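Look at the board with me: `c1ccc([N+:9](=[CH2:8])[O-:4])cc1.OC[C:5]#[CH:6]>>OC[C:5]1=[CH:6][O:4][N:9](c2ccccc2)[CH2:8]1`. The forecaster thought of a nitrone meeting a terminal alkyne, with a hydroxymethyl group that should be nearly neutral electronically. The step drawn here, read from left to right, is a 1,3-dipolar cycloaddition of a nitrone to an alkyne. Partner A is `[CH2:8]=[N+:9]([O-:4])c1ccccc1`, which bears O4, C8 and N9, and partner B is `[CH:6]#[C:5]CO`, which bears C5 and C6.

Now read the labels. O4 and C8 are the two ends of the nitrone, joined through N9, and N9 also carries the phenyl ring. C5 bears the hydroxymethyl group, and C6 is the terminal carbon. Two bonds form, C8-C5 and O4-C6, and a ring of five atoms closes. C8-N9 drops to a single bond, and C5-C6 drops to a double bond.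

How high should the barrier be? The forecaster reasoned that the phenyl group on nitrogen would stabilise the nitrone and raise the barrier slightly. It reasoned that the hydroxymethyl group would bring no strong polarisation to lower the barrier. It also expected an alkyne to add slowly because of its stiff linear geometry. The forecaster expected the count from the complex of the two partners to add to the height.

And the two forming bonds? The forecaster reasoned, mistakenly, that the nitrone carbon would carry most of the HOMO coefficient of the dipole; in a nitrone the larger HOMO coefficient is on the oxygen. It expected the carbon-carbon bond to be the more advanced, with C8-C5 shorter than O4-C6. What would the saddle point look like? The forecaster thought that the bonds would form only partway and that the alkyne would bend only modestly; it concluded that the transition state would be central.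

What does the calculation make of all this? The path runs in one stage, and the saddle point has a single imaginary frequency of 395i cm-1.

Take C8-C5. The optimised structure has a C8-C5 distance of 2.18 Å at the transition state. The forecast of 2.20 Å for C8-C5 proved 0.02 Å too long, which counts as a hit. Now O4-C6, where the saddle point shows an O4-C6 distance of 2.18 Å. The forecast of 2.30 Å for O4-C6 proved 0.12 Å too long, which counts as a hit. For scale, the product carries a C8-C5 distance of 1.51 Å at the product end of the path and an O4-C6 distance of 1.35 Å.

How far have the bonds come? By bond order is meant the Wiberg bond order in the IAO basis, by charge the IAO charge, at B3LYP-D3(BJ)/def2-SVP. The bond order of C8-C5 at the transition state, 0.33, and that of O4-C6, 0.29, are about the same. Among the bonds that the partners bring along, you find a C8-N9 bond order of 1.37 at the transition state, a C5-C6 bond order of 2.51 and an N9-O4 bond order of 1.23. C8-C5 has made 33% of its change in bond order, and O4-C6 has made 26% of its change in bond order. On average the two forming bonds stand at 30% of their change in bond order. The computed structure also has a synchronicity of 0.90 at the transition state. The blind forecast that the transition state would be central does not hold: the saddle point is early.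

What about charge passing between the partners? At the saddle point you see a net charge of 0.02 e on partner A at the transition state and a net charge of -0.02 e on partner B at the transition state. And which orbital pair lies closer? The gap from the HOMO of partner A to the LUMO of partner B at B3LYP-D3(BJ)/def2-SVP, 6.6 eV, is larger than the gap from the HOMO of partner B to the LUMO of partner A at B3LYP-D3(BJ)/def2-SVP, 5.9 eV.

Now the energies. The setting, unless another is named: electronic energy, ωB97M-V/def2-TZVP//B3LYP-D3(BJ)/def2-SVP, the gas phase, with a barrier measured from the complex of the two partners. Where does the path end? It ends with a reaction energy of -47.2 kcal/mol in electronic energy between the minima at the two ends of the path at ωB97M-V/def2-TZVP//B3LYP-D3(BJ)/def2-SVP in the gas phase.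

What does it cost to bend the partners into shape? Here you meet an electronic distortion energy of partner A of 9.6 kcal/mol at B3LYP-D3(BJ)/def2-SVP in the gas phase. Beside it comes an electronic distortion energy of partner B of 8.6 kcal/mol at B3LYP-D3(BJ)/def2-SVP in the gas phase. Against them stands an electronic interaction energy of -15.1 kcal/mol between the two distorted partners at the transition state at B3LYP-D3(BJ)/def2-SVP in the gas phase. On that footing the calculation has a barrier of 3.1 kcal/mol in electronic energy above the separated molecules at B3LYP-D3(BJ)/def2-SVP in the gas phase. The same saddle point, seen from the complex, comes out with a barrier of 12.7 kcal/mol in electronic energy above the complex of the two partners at B3LYP-D3(BJ)/def2-SVP in the gas phase. One caution: in a basis of this size each partner borrows the other's basis functions once the two are close, which lowers the complex and the transition state by a few kcal/mol against the separated molecules (basis-set superposition).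

One height remains, the one to set against the forecast. Here the calculation has a barrier of 16.2 kcal/mol in electronic energy above the complex of the two partners at ωB97M-V/def2-TZVP//B3LYP-D3(BJ)/def2-SVP in the gas phase. The blind forecast of 17.5 kcal/mol for the barrier in electronic energy above the complex of the two partners at ωB97M-V/def2-TZVP//B3LYP-D3(BJ)/def2-SVP in the gas phase proved 1.3 kcal/mol too high, which counts as a hit.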